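What happens in this step, `Cl[c:5]1o[cH:1][cH:4][cH:3]1.N#Cc1cccc([CH:6]=[O:2])c1>>N#Cc1cccc([C@H:6]2[C@@:5]3(Cl)O[C@H:1]([CH:4]=[CH:3]3)[O:2]2)c1`, and how high is its barrier?

Start with the bonds that have to be made. C5-C6 and C1-O2 are the new bonds, and the drawing shows no bond lost outright. Elsewhere the drawing asks for a reshuffling: C5-C3 drops to a single bond, C4-C1 drops to a single bond, C6-O2 drops to a single bond, and C3-C4 rises to a double bond. As drawn, from left to right, this step is a hetero-Diels-Alder reaction of a diene with a heterodienophile. Partner A is `Cl[c:5]1[cH:3][cH:4][cH:1]o1`, which bears C1, C3, C4 and C5, and partner B is `N#Cc1cccc([CH:6]=[O:2])c1`, which bears O2 and C6.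

Now look at what sits on the reacting atoms. C5 bears the chlorine and is joined to the ring oxygen. C1 bears a hydrogen and is joined to that same oxygen. C6 is the aldehyde carbon, and its aryl ring carries a cyano group meta to it. The chlorine therefore stands directly on one of the two new bonds.

That leaves several open questions. Do the two new bonds form in one stage or in two? How far has each come at the saddle point? Which partner gives electrons, and what does it cost to bend each partner into shape?

Take the saddle point, which has a single imaginary frequency of 574i cm-1. The reacting atoms there form a ring of six atoms, and its shape is exo. The optimised structure has 1.99 Å for C5-C6 and 1.87 Å for C1-O2 at the transition state. The product has C5-C6 measuring 1.59 Å at the product end of the path and C1-O2 measuring 1.45 Å.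

Charges are IAO charges and bond orders are Wiberg bond orders in the IAO basis, at B3LYP-D3(BJ)/def2-SVP. The path runs in one stage, and along the path C5-C6 and C1-O2 change together. How far has each forming bond come? In the calculation, C5-C6 stands at 57% of its change in bond order at the transition state, and C1-O2 stands at 50% of its change in bond order. The transition state is central.

Next, the electrons: partner A has given up 0.27 e of charge at the transition state, and partner B has taken up 0.27 e of charge at the transition state. In partner B, the carbon of the carbonyl group carries 0.25 e on C6 at the reactant end of the path and then 0.11 e on C6 at the transition state.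

So how high is the climb? Unless something else is named, an energy here is an electronic energy at ωB97M-V/def2-TZVP on geometries from B3LYP-D3(BJ)/def2-SVP in the gas phase and a barrier is counted from the separated molecules. The calculation finds a barrier that comes to 23.6 kcal/mol above the separated molecules, in electronic energy at ωB97M-V/def2-TZVP//B3LYP-D3(BJ)/def2-SVP in the gas phase.

What about the cost of bending the partners? The electronic distortion energy of partner A at B3LYP-D3(BJ)/def2-SVP in the gas phase, 31.8 kcal/mol, is larger than that of partner B, 16.8 kcal/mol. Against that stands an electronic interaction energy of -26.2 kcal/mol between the two distorted partners at the transition state at B3LYP-D3(BJ)/def2-SVP in the gas phase.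

And where does the step end? The path closes with a reaction energy that comes to 0.7 kcal/mol between the separate, relaxed molecules of the two sides, in electronic energy at ωB97M-V/def2-TZVP//B3LYP-D3(BJ)/def2-SVP in the gas phase.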